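Let us begin with what is on the board, the reactant `COc1cccc([C:8]2=[CH:1][CH2:9]N(C)[CH2:3]2)c1`. The ring has five members, and the ring nitrogen carries a methyl group and sits between C3 and C9. C3 and C9 each bear two hydrogens, and the two we follow are H3 on C3 and H9 on C9. C1 carries one hydrogen and is joined to C9 on one side and to C8 by the drawn double bond on the other. C8 carries the methoxyphenyl ring and is joined to C3. The methoxy group stands meta on that outer ring.

The step drawn here, read from left to right, is a loss of dihydrogen from a five-membered ring (a 1,4-elimination across the ring).

We can write down what has to happen. H9-C9 breaks, C3-H3 breaks and H9-H3 forms. Inside the ring, C9-C1 and C8-C3 gain double-bond character, and C1-C8 drops to a single bond. The ring that remains is `COc1cccc(-c2ccn(C)c2)c1`.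

Before any calculation, what would one expect from these structures? The forecaster mistakenly pictured the electron pairs of the two departing bonds flowing into the ring; the ring gains only one pair, and the other leaves as the H9-H3 bond. The forecaster reasoned that the compact transition state would make the step demanding. The forecaster thought the nitrogen lone pair would ease the cost by supporting positive character on C3 and C9. It expected the methoxyphenyl group on C8 to help the incipient conjugation at C1 and C8. The forecaster judged that the demanding geometry and these two aids would fix the height of the barrier.

The position of the transition state was the next matter. The forecaster reasoned that the gain from forming the new ring would keep the transition state from being very late. It argued that the bond between the two departing hydrogens would have to be substantially formed for the step to run downhill. The forecaster concluded that the transition state would be central.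

The forecaster judged the positions of C3 and C9 almost equivalent. It thought that the aryl group would perturb C3 slightly more than C9. It reasoned that the changing bonds would then move together. The forecaster expected a single smooth stage with no plateau like an intermediate.

Now we walk the path, and two conventions go on the board. Barriers are counted from the minimum at the reactant end of the path; unless something else is named they are given in electronic energy, in the gas phase, at B3LYP-D3(BJ)/def2-SVP. Bond orders are Wiberg bond orders in the IAO basis.

We write three bonds in a column, H9-H3, H9-C9 and C3-H3, and read them at each place we stop. At 5% of the stretch of the path in which the bonds change the electronic energy at B3LYP-D3(BJ)/def2-SVP in the gas phase is 21.9 kcal/mol above the minimum at the reactant end of the path, with H9-H3 at 1.66 Å (bond order 0.05), H9-C9 at 1.21 Å (0.84), C3-H3 at 1.19 Å (0.85).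

Next we go to the top of the climb and read the same column. Where does the transition state lie? The transition state lies at 36% of the stretch of the path in which the bonds change. At 36% of the stretch of the path in which the bonds change the electronic energy at B3LYP-D3(BJ)/def2-SVP in the gas phase is 45.9 kcal/mol above the minimum at the reactant end of the path, with H9-H3 at 1.12 Å (bond order 0.40), H9-C9 at 1.52 Å (0.47), C3-H3 at 1.49 Å (0.49).

What remains? At 36% of that stretch the path is not yet at its end: the energy there lies 42.3 kcal/mol above the minimum at the product end of the path. The calculation finds a reaction energy in electronic energy between the minima at the two ends of the path at B3LYP-D3(BJ)/def2-SVP in the gas phase that comes to 3.6 kcal/mol.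

How high is the saddle point, then? For the step the calculation gives a barrier in electronic energy above the minimum at the reactant end of the path at B3LYP-D3(BJ)/def2-SVP in the gas phase that comes to 45.9 kcal/mol. Beside it stands a barrier in electronic energy above the minimum at the reactant end of the path at ωB97M-V/def2-TZVP//B3LYP-D3(BJ)/def2-SVP in the gas phase that comes to 48.0 kcal/mol. The blind forecast of 44.0 kcal/mol for the barrier in electronic energy above the minimum at the reactant end of the path at B3LYP-D3(BJ)/def2-SVP in the gas phase was 1.9 kcal/mol too low, which counts as a hit.

Let us compare the two departing hydrogens at the saddle point. At the transition state, H9-C9 and C3-H3 are about equally far along. Now the place of the saddle point: the blind forecast that the transition state would be central holds: judged by how far the bond changes have come, the transition state is central.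

Which bonds move with which over the stretch as a whole? We mark on the board where each bond passes the middle of its change. H9-C9 reaches half of its change at 36% of the stretch of the path in which the bonds change, and C3-H3 reaches half of its change at 37% of that stretch. H9-H3 reaches half of its change at 41% of that stretch. Along the path H9-C9 and C3-H3 change together, and along the path C3-H3 and H9-H3 change together. As for the sequence, the blind forecast that the two bonds would change together along the path holds: along the path H9-C9 and H9-H3 change together.

How many stages does the path run in? The forecast that the path would run in one stage holds: along the path the bonds change in one stage.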